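`C[C:10](F)=[CH2:4].Clc1ccc([C:8](=[O:1])[O:7][OH:5])cc1>>C[C@:10]1(F)[CH2:4][O:5]1.Clc1ccc([C:8]([OH:1])=[O:7])cc1`

`C[C:10](F)=[CH2:4].O=[N+]([O-])c1cccc([C:8](=[O:1])[O:7][OH:5])c1>>C[C@:10]1(F)[CH2:4][O:5]1.O=[N+]([O-])c1cccc([C:8]([OH:1])=[O:7])c1`

Each of the two reactions drawn here, read from left to right, is an epoxidation of an alkene by a peracid (the Prilezhaev reaction).

One thing differs between the two: the substituent on the aromatic ring of the peracid, a chlorine in the 4-chlorophenyl member and a nitro group in the 3-nitrophenyl member. The atoms and bonds named from here on are the same in both members. The alkene is a three-carbon chain: the methylene carbon C4 is double-bonded to C10, and C10 carries a fluorine and a methyl group. The peracid has its aromatic ring on C8; C8 is double-bonded to O1 and singly bonded to O7, and the peroxy chain runs on from O7 to O5 to H5.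

Bonds to track: C4-O5 forms, C10-O5 forms, O5-O7 breaks, O5-H5 breaks, H5-O1 forms. In the same step, as drawn, C4-C10 drops to a single bond, C8-O1 drops to a single bond and O7-C8 rises to a double bond. Now where the change sits: C8 keeps its three neighbours throughout, the ring hangs on C8, and the substituent stands further off on that ring, the chlorine para to the ring carbon bearing C8 and the nitro group meta to it.

Two products on the right of each reaction. One is the same epoxide for both members, a three-membered ring of two carbons and one oxygen, with the fluorine and the methyl group on one ring carbon. The other is the carboxylic acid of each member, its aromatic ring carrying the substituent as before.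

A barrier means, for both members, the height above the separated molecules; no structure is optimised anew for either level: the geometries are those of B3LYP-D3(BJ)/def2-SVP; which barrier is the lower is said only for gaps over 1.0 kcal/mol; every barrier below is an electronic energy in the gas phase. The 4-chlorophenyl member comes to a barrier of 12.0 kcal/mol at B3LYP-D3(BJ)/def2-SVP, the 3-nitrophenyl member to one of 10.4 kcal/mol; the gap is 1.6 kcal/mol, and the lower barrier is the 3-nitrophenyl member's. At ωB97M-V/def2-TZVP the barrier is 23.2 kcal/mol for the 4-chlorophenyl member and 21.7 kcal/mol for the 3-nitrophenyl member: the two lie 1.5 kcal/mol apart, and the 3-nitrophenyl member has the lower barrier. The barriers move by +11.2 kcal/mol for the 4-chlorophenyl member and by +11.3 kcal/mol for the 3-nitrophenyl member between B3LYP-D3(BJ)/def2-SVP and ωB97M-V/def2-TZVP; the gap between the two, counted as the 3-nitrophenyl member's barrier less the 4-chlorophenyl member's, changes from -1.6 kcal/mol to -1.5 kcal/mol, by 0.1 kcal/mol. With 474 pairs of 397 reactions of this class counted, the sizes of the moves have these medians: 11.5 kcal/mol for a barrier, 0.7 kcal/mol for a gap; for eight of ten gaps the move is 1.3 kcal/mol or less; 354 of the pairs have a gap that is called at B3LYP-D3(BJ)/def2-SVP: at ωB97M-V/def2-TZVP the order is kept in 334 of these, turned round in 2 and too close to call in 18; this pair is among those counted. Should a further pair of this class come up, what the gap is at B3LYP-D3(BJ)/def2-SVP serves as the estimate at ωB97M-V/def2-TZVP, and eight of ten stay within 1.3 kcal/mol of that; against a gap's 0.7 kcal/mol, a barrier's own median move is 11.5 kcal/mol: twice as much or more; the 1.3 kcal/mol comes from the spread of the gaps' moves and says nothing of the error of either level. The gap of this pair moves by 0.1 kcal/mol, which lies within the 1.3 kcal/mol that covers eight cases of ten; the order of the two holds, with the 3-nitrophenyl member the lower at B3LYP-D3(BJ)/def2-SVP as at ωB97M-V/def2-TZVP.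

How often such an estimate holds was counted on some computed cases of the class; for further cases it may hold less often.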